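On seeing the two structures, the forecaster thought of an internal redox exchange in which a hydroxy ketone would hand two hydrogens from one oxygenated carbon to the other. The reaction under discussion is `CC(C)([C:1](C)=[O:8])[CH2:7][OH:5]>>CC(C)([CH:1](C)[OH:8])[CH:7]=[O:5]`. In the reactant `C[C:1](=[O:8])C(C)(C)[CH2:7][OH:5]`, C1 is a carbonyl carbon doubly bonded to O8, and C7 carries both H7 and the hydroxyl group made of O5 and H5. In the product `C[CH:1]([OH:8])C(C)(C)[CH:7]=[O:5]` the roles are exchanged. C1-H7 forms and O8-H5 forms, whereas C7-H7 breaks and O5-H5 breaks. C7-O5 rises to a double bond, and C1-O8 drops to a single bond. The six reacting atoms form a ring at the saddle point, and the carbon skeleton is the same on both sides.

The forecaster reasoned that H7 would leave C7 with hydride character while H5 would leave O5 as a proton. It reasoned that the two shifts would be coupled, so that charge separation should build up in a neutral molecule with no metal or base to organise it. In the forecaster's view the quaternary carbon with its two methyl groups could hold the ring compact but could not stabilise the developing charges. The forecaster argued that the methyl group on C1 should make that carbon a poorer acceptor of hydride, which would add to the barrier. From these points it guessed a height for the barrier.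

On geometry, the forecaster expected the two sides to be close in energy, with the product expected somewhat above the reactant. It pictured H7 roughly equidistant from the two carbons, with C1-H7 expected to be still stretched. The forecaster thought that O5-H5 would be elongated only by a limited amount, since it held that a proton between two oxygens should need little displacement. The forecaster judged that the transition state would be central.

Turning to the calculation, the geometry of the six-membered ring comes before any energy. The saddle point shows lengths of 1.58 Å for C1-H7 and 1.07 Å for O8-H5 and 1.36 Å for C7-H7 and 1.47 Å for O5-H5 at the transition state. For the electronic description, by bond order is meant the Wiberg bond order in the IAO basis, by charge the IAO charge, at B3LYP-D3(BJ)/def2-SVP on the data set's geometries. On the two bonds to H7, the calculation gives a C1-H7 bond order of 0.33 at the transition state and a C7-H7 bond order of 0.52. On the two bonds to H5, it gives an O8-H5 bond order of 0.61 and an O5-H5 bond order of 0.25. The two carbon-oxygen bonds stand between single and double, with a C7-O5 bond order of 1.38 and a C1-O8 bond order of 1.28. Expressed as shares of the change between the two sides: O8-H5 has made 73% of its change in bond order, and O5-H5 has made 74% of its change in bond order. For the carbon-bound hydrogen, C1-H7 has made 36% of its change in bond order, and C7-H7 has made 45% of its change in bond order. Comparing the proton with the forming carbon-hydrogen bond, O8-H5 is further along than C1-H7 at the transition state. As an overall figure, on average the four forming and breaking bonds stand at 57% of their change in bond order at the transition state, and the calculation assigns a synchronicity of 0.81 at the transition state. The charges bear on the picture of hydride and proton: the calculation gives a charge of 0.03 e on H7 at the transition state and a charge of 0.33 e on H5. The two oxygens carry a charge of -0.54 e on O5 and a charge of -0.45 e on O8.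

The energies need their convention stated: the level is B3LYP-D3/TZVP in the gas phase and the energies are given in electronic energy, unless something else is named; a barrier is counted from the reactant as the data set optimised it on its own. The energies are the RGD1 data set's own, at B3LYP-D3/TZVP; the set assigned the saddle point to this reaction with a trained classifier and reports no path followed from it at a DFT level; bond orders and charges are ours, at B3LYP-D3(BJ)/def2-SVP on the data set's geometries. For the forward direction the calculation gives a 56.5 kcal/mol barrier in electronic energy at B3LYP-D3/TZVP in the gas phase (above the reactant as the data set optimised it on its own). The balance between the two sides is a reaction energy of 6.5 kcal/mol in electronic energy at B3LYP-D3/TZVP in the gas phase (between the molecules of the two sides, each as the data set optimised it on its own). The back reaction faces a reverse barrier of 50.0 kcal/mol in electronic energy at B3LYP-D3/TZVP in the gas phase (above the product as the data set optimised it on its own).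

The verdicts can now be taken item by item. On the height: the blind forecast of 38.0 kcal/mol for the barrier in electronic energy at B3LYP-D3/TZVP in the gas phase (above the reactant as the data set optimised it on its own) came out 18.5 kcal/mol too low. On the forming carbon-hydrogen bond: the blind forecast of 1.40 Å for C1-H7 at the transition state came out 0.18 Å too short. On the breaking oxygen-hydrogen bond: the forecast of 1.20 Å for O5-H5 came out 0.27 Å too short. On the position of the saddle point: the blind forecast that the transition state would be central holds: the saddle point is central.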